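`C[CH:6]([CH3:1])[S@@:9](C)=[N:8]C(=O)c1cc(F)cc(F)c1`

On sulfur S9 sit a methyl group, the nitrogen N8 through a double bond, and C6, the central carbon of an isopropyl group. The next carbon, C1, is one of the two methyl carbons of that isopropyl group and carries H1. N8 bears a benzoyl group whose ring carries two fluorines. The step as drawn is `C[CH:6]([CH3:1])[S@@:9](C)=[N:8]C(=O)c1cc(F)cc(F)c1>>C[CH:6]=[CH2:1].C[S:9][NH:8]C(=O)c1cc(F)cc(F)c1`. The step drawn here, read from left to right, is a syn elimination of a sulfilimine over five centres, the nitrogen taking the beta hydrogen, giving an alkene and a sulfenamide. The drawn bonds that change are these: H1-N8 forms, H1-C1 breaks, C6-S9 breaks, N8-S9 drops to a single bond, and C1-C6 rises to a double bond.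

The forecaster reasoned that the benzoyl group would draw the nitrogen lone pair into the carbonyl and leave N8 a weaker base, which would raise the barrier. A secondary carbon at C6 should assist the departure from sulfur. A cyclic transfer over five centres should also cost energy through its geometry. For the reaction energy, the forecaster reasoned that two fragments would arise from one without strong new bonding, so the products should lie above the reactant. The forecaster assumed that the weak sulfur-carbon bond and the good acceptor on nitrogen would limit the climb.

Unless something else is named, barriers are counted from the reactant at its lowest located minimum and given in electronic energy, in the gas phase, at ωB97M-V/def2-TZVP//B3LYP-D3(BJ)/def2-SVP. The calculation arrives at a barrier of 34.7 kcal/mol in electronic energy above the reactant at its lowest located minimum at ωB97M-V/def2-TZVP//B3LYP-D3(BJ)/def2-SVP in the gas phase. The blind forecast of 30.0 kcal/mol for the barrier in electronic energy above the reactant at its lowest located minimum at ωB97M-V/def2-TZVP//B3LYP-D3(BJ)/def2-SVP in the gas phase proved 4.7 kcal/mol too low.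

A second starting point stands beside this one. The path itself offers a barrier of 34.6 kcal/mol in electronic energy above the minimum at the reactant end of the path at ωB97M-V/def2-TZVP//B3LYP-D3(BJ)/def2-SVP in the gas phase.

The level of theory comes next, on unchanged geometries. The barrier in electronic energy above the reactant at its lowest located minimum in the gas phase, always with the saddle point and the minima on both sides as optimised at B3LYP-D3(BJ)/def2-SVP, comes to 23.5 kcal/mol at B3LYP-D3(BJ)/def2-SVP, 26.7 kcal/mol at B3LYP-D3(BJ)/6-31G(d), 28.0 kcal/mol at B3LYP-D3(BJ)/def2-TZVP, 30.5 kcal/mol at PBE0-D3(BJ)/def2-TZVP and 34.7 kcal/mol at ωB97M-V/def2-TZVP. The same comparison can also be stated as shifts. Going from B3LYP-D3(BJ)/def2-SVP to B3LYP-D3(BJ)/6-31G(d)//B3LYP-D3(BJ)/def2-SVP, in electronic energy in the gas phase, raises the barrier, counted from the reactant at its lowest located minimum, by 3.2 kcal/mol. Likewise, going from B3LYP-D3(BJ)/def2-SVP to B3LYP-D3(BJ)/def2-TZVP//B3LYP-D3(BJ)/def2-SVP, in electronic energy in the gas phase, raises the barrier, counted from the reactant at its lowest located minimum, by 4.5 kcal/mol. Finally, going from B3LYP-D3(BJ)/def2-SVP to PBE0-D3(BJ)/def2-TZVP//B3LYP-D3(BJ)/def2-SVP, in electronic energy in the gas phase, raises the barrier, counted from the reactant at its lowest located minimum, by 7.0 kcal/mol.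

The last question is where the step leads. The path closes with a reaction energy that comes to -6.5 kcal/mol in electronic energy between the minima at the two ends of the path at B3LYP-D3(BJ)/def2-SVP in the gas phase. The step shows a reaction energy that comes to -0.2 kcal/mol in electronic energy between the minima at the two ends of the path at ωB97M-V/def2-TZVP//B3LYP-D3(BJ)/def2-SVP in the gas phase. The calculation adds a reaction energy that comes to 6.1 kcal/mol in electronic energy between the separate, relaxed molecules of the two sides at ωB97M-V/def2-TZVP//B3LYP-D3(BJ)/def2-SVP in the gas phase. The blind forecast of 6.0 kcal/mol for the reaction energy in electronic energy between the separate, relaxed molecules of the two sides at ωB97M-V/def2-TZVP//B3LYP-D3(BJ)/def2-SVP in the gas phase proved 0.1 kcal/mol too low, which counts as a hit.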